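Question: in `Fc1ccc([C:5]2=[CH:6][CH:9]=[CH:7][C@@H:3]2[SiH3:8])cc1>>Fc1ccc([C@@:5]2([SiH3:8])[CH:6]=[CH:9][CH:7]=[CH:3]2)cc1`, which bonds change, and how high is the barrier of this step?

Answer: one bond has to be made, Si8-C5, and one has to be broken, Si8-C3. No other bond appears or vanishes; the remaining changes are changes of order inside the ring. The reactant is a cyclopentadiene with five ring carbons, met in the sequence C5, C6, C9, C7, C3, and C3 closes the ring back onto C5. As drawn, C5 carries the para-fluorophenyl group and a double bond to C6, and a second double bond joins C9 and C7. C3 is the one saturated ring atom, and it holds the silyl group and one hydrogen. C3 and C5 are direct neighbours, so the silyl group crosses one ring bond, and the ring stays closed throughout.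

Now the bookkeeping, atom by atom. C5 ends with four single bonds, to the aryl carbon, to C6, to C3 and to Si8, so C5-C6 drops to a single bond. C3 gives up Si8 and keeps its hydrogen, so it needs a new double bond, and with C5 saturated the partner is C7: C3-C7 rises to a double bond. C7 cannot hold two double bonds, so C9-C7 drops to a single bond. C6 and C9 have each given up a double bond, and C6-C9 rises to a double bond. The product is again a cyclopentadiene, with double bonds between C6 and C9 and between C7 and C3, and C5 is its saturated ring atom, bearing both the aryl group and the silyl group. No hydrogen changes its atom: the silyl group keeps its three hydrogens, and C3 keeps its own. The aryl ring and its fluorine stay untouched. The whole change is one step, with a single saddle point linking the two minima. How high that saddle point stands is the question left.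

Each number in a solvent rests on single points at the gas-phase geometries, in electronic energy at B3LYP-D3(BJ)/def2-SVP, and is set against the gas phase; the barrier is counted from the minimum at the reactant end of the path; up to 0.5 kcal/mol counts as about the same. The calculation gives the silyl shift a barrier of 17.1 kcal/mol in the gas phase. Acetonitrile raises the barrier by 0.1 kcal/mol in the conductor-like model and raises it by 0.2 kcal/mol in SMD: both count as about the same as in the gas phase. Toluene leaves the barrier unchanged to the tenth of a kcal/mol in the conductor-like model and raises it by 0.2 kcal/mol in SMD: both count as about the same as in the gas phase. Acetonitrile and toluene leave the barrier about where the other does, 0.1 kcal/mol apart, both in the conductor-like model. The charges are IAO charges. The labelled atoms are the five ring carbons C3, C5, C6, C7 and C9 and the silicon Si8: Si8-C5 forms, Si8-C3 breaks, C3-C7 and C6-C9 rise to double bonds, and C5-C6 and C9-C7 drop to single bonds. At the transition state the labelled atoms bear about as much charge, signs aside, as at the reactant end of the path. In every 100 steps computed alike whose labelled atoms bear about as much charge, signs aside, at the transition state, acetonitrile in the conductor-like model lowers the barrier in 51, raises it in 16 and leaves it about the same in 33: this step belongs to the 33 with about the same barrier; in SMD acetonitrile leaves this step's barrier about the same.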